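The question is how high the barrier of the step `C[Se][C@@H]1C[C@@H:2]2[N:5]=[N:9][C@H:8]1[CH:3]=[N:4]2>>C[Se][C@@H]1C[CH:2]=[N:4][CH:3]=[CH:8]1.[N:9]#[N:5]` stands, and how that number shifts with the kind of energy, the level and the medium.

C8 is bonded to N9, to C3 and to the ring carbon that bears the methylseleno group. C2 is bonded to N5, to N4 and to a methylene group, which links it to that same carbon. N5 and N9 are joined by a double bond, and so are C3 and N4. Two bonds break: C8-N9 and N5-C2. N5 and N9 leave as dinitrogen, `N#N`, and the ring left behind is `C[Se][C@H]1[CH:8]=[CH:3][N:4]=[CH:2]C1`. In that ring C2-N4 rises to a double bond, C8-C3 rises to a double bond and N4-C3 drops to a single bond. The step drawn here, read from left to right, is a retro-Diels-Alder loss of dinitrogen from the bicyclic adduct of an azine and an alkene.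

The forecaster expected two single bonds to stretch partway before the triple bond of dinitrogen forms, and that cost should set the barrier. The forecaster reasoned that the nitrogen-nitrogen double bond already present should ease that cost. The forecaster judged that the methylseleno group should matter only mildly. The energy released should come from the very strong triple bond and from opening the bicyclic cage. The product ring should bring no extra bonus.

The level is ωB97M-V/def2-TZVP//B3LYP-D3(BJ)/def2-SVP in the gas phase and the energies are given in electronic energy, unless something else is named; a barrier is counted from the reactant at its lowest located minimum. The calculation gives a barrier in electronic energy above the reactant at its lowest located minimum at ωB97M-V/def2-TZVP//B3LYP-D3(BJ)/def2-SVP in the gas phase that comes to 11.7 kcal/mol. The blind forecast of 32.0 kcal/mol for the barrier in electronic energy above the reactant at its lowest located minimum at ωB97M-V/def2-TZVP//B3LYP-D3(BJ)/def2-SVP in the gas phase came out 20.3 kcal/mol too high.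

The same saddle point carries other numbers in other kinds of energy. The first correction leads to a barrier in electronic energy with zero-point energy above the reactant at its lowest located minimum at ωB97M-V/def2-TZVP//B3LYP-D3(BJ)/def2-SVP in the gas phase that comes to 9.5 kcal/mol. Next comes a barrier in enthalpy above the reactant at its lowest located minimum at ωB97M-V/def2-TZVP//B3LYP-D3(BJ)/def2-SVP in the gas phase that comes to 9.9 kcal/mol. The series goes on with a barrier in free energy (harmonic, 1 atm) above the reactant at its lowest located minimum at ωB97M-V/def2-TZVP//B3LYP-D3(BJ)/def2-SVP in the gas phase that comes to 8.9 kcal/mol. The standard state names the concentration at which each dissolved species is counted in its free energy. With that choice changed stands a barrier in free energy (harmonic, 1 M) above the reactant at its lowest located minimum at ωB97M-V/def2-TZVP//B3LYP-D3(BJ)/def2-SVP in the gas phase that comes to 8.9 kcal/mol.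

Now the functional and basis set. With the saddle point and the minima on both sides kept as optimised at B3LYP-D3(BJ)/def2-SVP, the barrier in electronic energy above the reactant at its lowest located minimum in the gas phase comes to 8.6 kcal/mol at B3LYP-D3(BJ)/def2-SVP, 10.5 kcal/mol at M06-2X/def2-TZVP, 12.2 kcal/mol at PBE0-D3(BJ)/def2-SVP, 12.3 kcal/mol at ωB97X-D/def2-TZVP and 11.7 kcal/mol at ωB97M-V/def2-TZVP.

Solvent comes last. Going from the gas phase to the SMD (solvation model based on density) continuum model of acetonitrile at B3LYP-D3(BJ)/def2-SVP, in electronic energy, raises the barrier, counted from the reactant at its lowest located minimum, by 1.7 kcal/mol.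

The remaining question is where the step leads. The path ends on a -37.8 kcal/mol reaction energy in electronic energy between the minima at the two ends of the path at ωB97M-V/def2-TZVP//B3LYP-D3(BJ)/def2-SVP in the gas phase. The two sides show a -35.2 kcal/mol reaction energy in electronic energy between the separate, relaxed molecules of the two sides at ωB97M-V/def2-TZVP//B3LYP-D3(BJ)/def2-SVP in the gas phase. The blind forecast of -40.0 kcal/mol for the reaction energy in electronic energy between the separate, relaxed molecules of the two sides at ωB97M-V/def2-TZVP//B3LYP-D3(BJ)/def2-SVP in the gas phase came out 4.8 kcal/mol too low.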